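In `Cl[C:4]1=[CH:9]C[CH:8]=[CH:2]1.CCC(=O)/[CH:1]=[CH:6]\C>>CCC(=O)[C@H:1]1[C@H:9]2C[C@H:8]([CH:2]=[C:4]2Cl)[C@H:6]1C`, two bonds form, C9-C1 and C8-C6. No bond breaks outright. C9-C4 drops to a single bond, C2-C8 drops to a single bond, C1-C6 drops to a single bond, and C4-C2 rises to a double bond. As drawn, from left to right, this step is a Diels-Alder reaction. Partner A is `Cl[C:4]1=[CH:9]C[CH:8]=[CH:2]1`, which bears C2, C4, C8 and C9, and partner B is `C/[CH:6]=[CH:1]\C(=O)CC`, which bears C1 and C6.

The ring of partner A has five atoms, and a methylene group links C9 and C8. Chlorine sits on C4, which is a member of neither new bond. In partner B, C1 carries the propanoyl group and C6 carries the methyl group. Each new bond therefore joins a ring carbon of partner A to a substituted alkene carbon of partner B. How long are these bonds at the saddle point, how far has each come, and which partner gives electrons?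

At the saddle point the reacting atoms form a ring of six atoms, in the exo arrangement. C9-C1 at the transition state, 2.33 Å, is longer than C8-C6, 2.11 Å. The two new bonds then stand at C9-C1 at 1.57 Å at the product end of the path and C8-C6 at 1.57 Å.

The charges are IAO charges and the bond orders are of Wiberg's kind, in the IAO basis, at B3LYP-D3(BJ)/def2-SVP. In the optimised structure, C9-C1 has made 33% of its change in bond order at the transition state, and C8-C6 has made 46% of its change in bond order. On average the two forming bonds stand at 40% of their change in bond order, and this is an early transition state. And the bonds of partner A that change order? The saddle point has C4-C2 with a bond order of 1.40 at the transition state and C9-C4 with a bond order of 1.40. The calculation also assigns a synchronicity of 0.83 at the transition state, and the path runs in one stage.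

As for the flow of electrons, partner A has given up 0.10 e of charge at the transition state, and partner B has taken up 0.10 e of charge at the transition state.

How high is the barrier, and what does it cost to bend each partner into shape? Unless something else is named, an energy here is an electronic energy at ωB97M-V/def2-TZVP on geometries from B3LYP-D3(BJ)/def2-SVP in the gas phase and a barrier is counted from the separated molecules. The calculation gives a 15.4 kcal/mol barrier in electronic energy above the separated molecules at ωB97M-V/def2-TZVP//B3LYP-D3(BJ)/def2-SVP in the gas phase. For the bending, the electronic distortion energy of partner B at B3LYP-D3(BJ)/def2-SVP in the gas phase, 13.3 kcal/mol, is smaller than that of partner A, 17.5 kcal/mol. The 17.5 kcal/mol of electronic energy to distort partner A, the 13.3 kcal/mol of electronic energy to distort partner B and the electronic interaction energy of -20.6 kcal/mol between them add up to the barrier of 10.2 kcal/mol in electronic energy above the separated molecules at B3LYP-D3(BJ)/def2-SVP in the gas phase.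

Where does the step end? The calculation closes it with a reaction energy of -29.7 kcal/mol in electronic energy between the separate, relaxed molecules of the two sides at ωB97M-V/def2-TZVP//B3LYP-D3(BJ)/def2-SVP in the gas phase.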